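`C/[N+:5]([CH2-:4])=[CH:9]/[C:8](C)=O.CC(C)[C:7]#[CH:10]>>CC(C)[C:7]1=[CH:10][C@@H:9]([C:8](C)=O)[N:5](C)[CH2:4]1`

`C/[N+:5]([CH2-:4])=[CH:9]/[C:8](C)=[O:3].CO[C:7]#[CH:10]>>CO[C:7]1=[CH:10][C@H:9]([C:8](C)=[O:3])[N:5](C)[CH2:4]1`

The two reactions drawn here belong to one class: read from left to right, each is a 1,3-dipolar cycloaddition of an azomethine ylide to an alkyne.

Both reactions start from one and the same azomethine ylide. Its nitrogen, N5, bears the formal positive charge and a methyl group; it is bonded to the methylene carbon C4, which bears the formal negative charge, and by a double bond to C9. C9 holds one hydrogen and an acetyl group, whose carbonyl carbon is C8. The partner in each case is a terminal alkyne, with its triple bond between C7 and C10 and a hydrogen on C10. In both the isopropyl member and the methoxy member, two new bonds form, C9-C10 and C4-C7, and no bond breaks. C10-C7 becomes a double bond, and N5 ends with three single bonds and no formal charge. The one group that is changed stands on C7: an isopropyl group in the isopropyl member, and a methoxy group, bonded through its oxygen, in the methoxy member. It therefore sits directly on an atom that gains a bond. Each product is a five-membered ring of C7, C10, C9, N5 and C4, which keeps the acetyl group on C9 and the methyl group on N5.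

Both levels use one set of geometries, optimised at B3LYP-D3(BJ)/def2-SVP; the kind of energy and the medium stay the same throughout: electronic energy, in the gas phase; at 1.0 kcal/mol or less a gap counts as too close to call; for either member a barrier is the height above the separated molecules.

At M06-2X/def2-TZVP the barrier is 7.8 kcal/mol for the isopropyl member and 6.3 kcal/mol for the methoxy member: the methoxy member has the lower barrier, by 1.5 kcal/mol.

For the isopropyl member the barrier at ωB97M-V/def2-TZVP is 7.2 kcal/mol, for the methoxy member it is 5.7 kcal/mol; the gap is 1.5 kcal/mol, and the lower barrier is the methoxy member's.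

The isopropyl member's barrier moves by -0.6 kcal/mol from M06-2X/def2-TZVP to ωB97M-V/def2-TZVP, the methoxy member's by -0.6 kcal/mol; the gap, the methoxy member's barrier less the isopropyl member's, stays at -1.5 kcal/mol: unchanged to the tenth.

Taking the counted pairs of the class together, 120 pairs of 121 reactions, 0.7 kcal/mol is the median size of a barrier's move and 0.2 kcal/mol that of a gap's; eight of ten gaps move by 0.3 kcal/mol or less; of the 74 pairs whose gap is called at M06-2X/def2-TZVP, the order at ωB97M-V/def2-TZVP is the same in 67, the reverse in none and too close to call in 7; this pair is among those counted.

For a further pair of this class, take the gap at M06-2X/def2-TZVP as the estimate of the gap at ωB97M-V/def2-TZVP, usually to within 0.3 kcal/mol; against a gap's 0.2 kcal/mol, a barrier's own median move is 0.7 kcal/mol: twice as much or more; the 0.3 kcal/mol comes from the spread of the gaps' moves and says nothing of the error of either level.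

Here the gap moves by 0.0 kcal/mol, which is within the allowance of 0.3 kcal/mol; the pair's order holds: the methoxy member has the lower barrier at M06-2X/def2-TZVP and at ωB97M-V/def2-TZVP.

How often such an estimate holds was counted on some computed cases of the class; for further cases it may hold less often.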